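`C1CC1[N+:1](=[CH2:7])[O-:2].Clc1cccc([C:4]#[N:5])c1`

Which bonds change when this nitrone meets this nitrile, and what sits at each reacting atom?

Start with the ring in which the bonds change: at the saddle point the reacting atoms O2, N1, C7, N5 and C4 form a ring of five atoms. Let us write the reaction out with those atoms labelled: `C1CC1[N+:1](=[CH2:7])[O-:2].Clc1cccc([C:4]#[N:5])c1>>Clc1cccc([C:4]2=[N:5][CH2:7][N:1](C3CC3)[O:2]2)c1`. The step drawn here, read from left to right, is a 1,3-dipolar cycloaddition of a nitrone to a nitrile.

Take the nitrone first, `C1CC1[N+:1](=[CH2:7])[O-:2]`. N1 carries a formal positive charge and has three neighbours: a cyclopropyl group, the oxygen O2, and the methylene carbon C7, which is joined to it by a double bond. O2 has no other neighbour and carries the formal negative charge. The chain O2, N1, C7 therefore has two ends, O2 and C7, and these are the atoms that take up new partners.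

Now the nitrile, `Clc1cccc([C:4]#[N:5])c1`. C4 and N5 are joined by a triple bond. C4 also bears a benzene ring, and N5 bears nothing else. A chlorine stands on that benzene ring, meta to the cyano group, and it stays there in the product, as the cyclopropyl group stays on N1.

Between the two molecules, two bonds form: C7-N5 joins the methylene end to the nitrile nitrogen, and O2-C4 joins the oxygen to the nitrile carbon. C7-N1 drops to a single bond, and N5-C4 drops to a double bond. N1-O2 is drawn single on both sides of the arrow.

The product, `Clc1cccc([C:4]2=[N:5][CH2:7][N:1](C3CC3)[O:2]2)c1`, is new by its ring of O2, N1, C7, N5 and C4, in which C7 is a methylene carbon between two nitrogens, C4 carries the benzene ring, and the formal charges are gone.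

Counted from the separated molecules; in this class two molecules meet at the saddle point; all at B3LYP-D3(BJ)/def2-SVP in the gas phase, the geometries and harmonic frequencies too. The energy that vibrations keep at absolute zero, the zero-point energy, differs between starting point and saddle point: that difference is added. In electronic energy 9.2 kcal/mol, with zero-point energy 10.7 kcal/mol: this reaction's correction comes to +1.5 kcal/mol. 49 reactions of the class are counted: their median correction is +1.5 kcal/mol, and four of five run from +1.1 kcal/mol to +1.7 kcal/mol. Adding 1.5 kcal/mol to the electronic barrier of each of these reactions gave the one with zero-point energy to within 0.4 kcal/mol in at least four cases in five: the margin to keep. For this reaction the sum is 10.7 kcal/mol, the computed barrier 10.7 kcal/mol: a gap of 0.0 kcal/mol, inside the margin.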